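The azide `C=CC[N:8]=[N+:3]=[N-:9]` has an allyl group on N8, nothing on the terminal N9, and N3 between them. The double bond of the allyl group stands apart from the azide, joined to N8 through a methylene carbon. Its partner, the alkyne `[CH:6]#[C:5]c1ccccc1F`, has an aryl ring on C5, with a fluorine on the ring carbon next to the point of attachment. C6 carries a hydrogen and no other group. Each molecule brings one reacting end with a group and one end without.

Which bonds can form? Two nitrogen-carbon bonds must form, and the ends can meet in two ways. On the substituted carbon at terminal nitrogen path, `C=CC[N:8]=[N+:3]=[N-:9].Fc1ccccc1[C:5]#[CH:6]>>C=CC[n:8]1[n:3][n:9][c:5](-c2ccccc2F)[cH:6]1`, N8-C6 and N9-C5 form. The substituted carbon at substituted nitrogen path, `C=CC[N:8]=[N+:3]=[N-:9].Fc1ccccc1[C:5]#[CH:6]>>C=CC[n:8]1[n:3][n:9][cH:6][c:5]1-c1ccccc1F`, forms N8-C5 and N9-C6. The products `C=CC[n:8]1[cH:6][c:5](-c2ccccc2F)[n:9][n:3]1` and `C=CC[n:8]1[n:3][n:9][cH:6][c:5]1-c1ccccc1F` each hold a ring of five atoms. In the product of the substituted carbon at terminal nitrogen path, the aryl-bearing C5 is bonded to N9 and the allyl-bearing N8 to C6. In the other product C5 and N8 are bonded to each other, with the aryl ring and the allyl group on neighbouring ring atoms.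

What might separate the two paths? From the structures the forecaster reasoned that neither reactant would be strongly polarised. It reasoned that the allyl group would neither push nor pull electrons much. The forecaster thought that the aryl ring would shift orbital density toward C6. It argued that the two orbital pairings would point in partly opposite directions, and it expected only a small electronic preference. The forecaster reasoned that the allyl group and the fluorinated aryl ring would come next to each other across the forming N8-C5 bond. It judged that this contact would weigh only slightly. The forecaster expected that the two barriers would come out about the same.

The setting, unless another is named: electronic energy, ωB97M-V/def2-TZVP//B3LYP-D3(BJ)/def2-SVP, the gas phase, with a barrier measured from the separated molecules. On the two barriers, the blind forecast that the two barriers would come out about the same does not hold: the barrier in electronic energy above the separated molecules at ωB97M-V/def2-TZVP//B3LYP-D3(BJ)/def2-SVP in the gas phase on the substituted carbon at terminal nitrogen path, 19.6 kcal/mol, is higher than that on the substituted carbon at substituted nitrogen path, 18.5 kcal/mol. The blind forecast of 0.7 kcal/mol for the gap between the two barriers in electronic energy above the separated molecules at ωB97M-V/def2-TZVP//B3LYP-D3(BJ)/def2-SVP in the gas phase came out 0.4 kcal/mol too small.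

The barrier in electronic energy above the separated molecules at ωB97M-V/def2-TZVP//B3LYP-D3(BJ)/def2-SVP in the gas phase of the substituted carbon at substituted nitrogen path lies 1.1 kcal/mol below that of the substituted carbon at terminal nitrogen path. In this comparison, the substituted carbon at substituted nitrogen path is favoured over the substituted carbon at terminal nitrogen path, of the paths computed.

How do the products compare? The reaction energy in electronic energy between the separate, relaxed molecules of the two sides at ωB97M-V/def2-TZVP//B3LYP-D3(BJ)/def2-SVP in the gas phase on the substituted carbon at terminal nitrogen path, -77.7 kcal/mol, is lower than that on the substituted carbon at substituted nitrogen path, -75.3 kcal/mol.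

For the transition states, by bond order is meant the Wiberg bond order in the IAO basis, by charge the IAO charge, at B3LYP-D3(BJ)/def2-SVP. How far has each one come along its path? The transition state is early in both paths, and the two paths are about the same in the mean share of their change in bond order that the two forming bonds have made, the charge on N8 and the charge on N9, all at the transition state.

Do the two forming bonds keep pace on each path? The synchronicity at the transition state of the substituted carbon at substituted nitrogen path, 0.91, is larger than that at the transition state of the substituted carbon at terminal nitrogen path, 0.85. Bond by bond, N9-C6 and N8-C5 are about equally far along at the transition state of the substituted carbon at substituted nitrogen path.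

What do the alkyne carbons carry at these saddle points? The two carbons have -0.17 e on C6 at the transition state of the substituted carbon at terminal nitrogen path and -0.06 e on C5. The same pair of atoms has -0.02 e on C5 at the transition state of the substituted carbon at substituted nitrogen path and -0.20 e on C6.

One further comparison remains, and in it the barrier in electronic energy above the separated molecules at B3LYP-D3(BJ)/def2-SVP in the gas phase on the substituted carbon at terminal nitrogen path, 13.3 kcal/mol, and that on the substituted carbon at substituted nitrogen path, 12.6 kcal/mol, are about the same.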